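`N#C[C:7]1=[C:8](c2ccc([N+](=O)[O-])cc2)[O:10][C:5](=[O:2])[C:1]1=[O:4]`

A cyano group sits on C7 and a phenyl ring with a nitro group para to its point of attachment sits on C8 in the reaction `N#C[C:7]1=[C:8](c2ccc([N+](=O)[O-])cc2)[O:10][C:5](=[O:2])[C:1]1=[O:4]>>N#C[C:7]([C:8](c1ccc([N+](=O)[O-])cc1)=[O:10])=[C:1]=[O:4].[C-:5]#[O+:2]`. The step drawn here, read from left to right, is a loss of carbon monoxide from a furan-2,3-dione to an alpha-oxoketene.

The reactant is a five-membered ring of C7, C8, O10, C5 and C1. C7 and C8 share the ring's carbon-carbon double bond, and C8 also carries O10, the one ring oxygen. O10 is bonded to C5, a carbonyl carbon that holds O2. C5 is bonded to C1, a second carbonyl carbon that holds O4, and C1 is in turn bonded to C7. None of the ring carbons carries a hydrogen.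

C5 carries both bonds that break: O10-C5 breaks and C5-C1 breaks. C5 leaves with O2 as carbon monoxide. The C5-O2 bond is drawn double in the reactant and triple in carbon monoxide, which has a formal negative charge on C5 and a formal positive charge on O2.

The other product is an open chain with C7 at its centre. C1-C7 rises to a double bond, and C1 is then double-bonded to both C7 and O4 in the ketene unit. O10-C8 rises to a double bond, and C7-C8 drops to a single bond. C8 is now a ketone carbon, with O10 as its carbonyl oxygen, and it links C7 to the nitrophenyl ring.

The zero of every barrier is the reactant at its lowest located minimum; every structure stays as optimised in the gas phase; a solvent model changes the energy alone; barriers are told in electronic energy, at B3LYP-D3(BJ)/def2-SVP. In the gas phase this step's barrier is 31.1 kcal/mol; in a conductor-like polarizable continuum model of toluene it is 32.4 kcal/mol: a change of +1.3 kcal/mol. Looking at all 368 counted steps of this class, eight of ten shifts lie from +0.9 kcal/mol to +2.0 kcal/mol, around a median of +1.7 kcal/mol; this step, itself counted, lies within that span. For a further step that belongs to this class, the barrier in the conductor-like model of toluene is estimated as the one in the gas phase plus 1.7 kcal/mol; the margin on that is 0.8 kcal/mol, the farthest that the span runs from its median; the margin is as wide as the shift scatters in the class and says nothing of a model's accuracy. With this step's own numbers the rule reads 31.1 kcal/mol plus 1.7 kcal/mol, or 32.8 kcal/mol; the calculation in the conductor-like model of toluene gives 32.4 kcal/mol, so that 0.4 kcal/mol lies between the two, inside the margin; the barrier in the gas phase, left as it is, lies 1.3 kcal/mol from the value computed in the conductor-like model of toluene.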